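The bonds at stake in `c1(ncc(cc1)CNc1[c:7]c(c(cc1)C)N(C[CH:8]=[CH2:3])C(=O)c1n2ncccc2nc1)C(F)(F)F>>c12[c:7](c(ccc2C)NCc2cnc(cc2)C(F)(F)F)[C@H:8](CN1C(c1n2c(cccn2)nc1)=O)[CH2:3]` are C8-C7 and C3-C8. C8-C7 forms, C3-C8 turns into a single bond, and no bond breaks in the drawing. The reaction is a five-membered ring closure by an aryl radical onto an allyl group. C7 is the drawn radical centre of the benzene ring. It stands between the ring carbon bearing the amide nitrogen and the ring carbon bearing the secondary amine, whose nitrogen holds a methylene link to a pyridine ring with a trifluoromethyl group. The amide nitrogen carries the allyl group, with C8 as its inner alkene carbon and C3 as its terminal one. The new five-membered ring holds C7, C8, the allyl methylene carbon, the amide nitrogen and the ring carbon bearing that nitrogen. In the product, C3 is a methylene carbon outside this ring and carries the unpaired electron.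

How far apart are C8 and C7 at the transition state, and what has happened to the alkene bond there? The computation yields C8-C7 measuring 2.34 Å at the saddle point, beside C3-C8 measuring 1.34 Å in the transition state. For comparison, the alkene bond in the reactant appears with C3-C8 of length 1.33 Å at the reactant end. The two bonds in the product appear with a C8-C7 length of 1.52 Å at the product end and a C3-C8 distance of 1.48 Å in the path's last minimum.

How high is the barrier, and where does the step finish? For the energies, the zero is the reactant-side minimum, in gas-phase electronic energy. The neural network potential OrbMol v2 gave both geometries and energies. The climb comes out as a 1.8 kcal/mol barrier. The balance of the step is a -36.7 kcal/mol reaction energy, from start to end of the path. The barrier rests on a single initial conformer. The potential stands in for ωB97M-V in def2-TZVPD.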